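Two alkenes meet the same nitrile sulfide, `CCC[C:3]#[N+:6][S-:8]`: `[CH2:7]=[CH:2]OC` in the methoxy member and `[CH2:7]=[CH:2]SC` in the methylthio member. In the nitrile sulfide, a propyl chain sits on C3, N6 stands in the middle and S8 is the terminal atom. In each alkene, C2 carries the varied group through its oxygen or sulfur atom, and its partner C7 is an unsubstituted methylene end. Two bonds form: C3-C7 joins the nitrile carbon to the methylene end, and S8-C2 joins the terminal sulfur to the substituted carbon. C7-C2 drops to a single bond, and C3-N6 drops from a triple to a double bond. The varied group sits directly on a reacting atom: C2 gains the bond to S8. The product is a five-membered ring with sulfur and nitrogen side by side and the methoxy or methylthio group on the ring carbon bonded to sulfur.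

The forecaster reasoned that the alkene's highest occupied orbital and the dipole's lowest empty orbital should carry the leading interaction. A higher-lying occupied orbital on the alkene should then make for an easier reaction. The forecaster argued that a sulfur lone pair would lie above an oxygen lone pair. It reasoned that the vinyl sulfide would have the higher occupied orbital despite its weaker donation by overlap. The lowest empty orbital of that alkene should also be lowered by the adjacent carbon-sulfur antibonding level. The forecaster thought that the methoxy alkene would give up part of its stronger conjugation between oxygen and the double bond on the way to the transition state. The forecaster expected the methylthio member to have the lower barrier, and it guessed a figure for the gap between the two.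

The level is ωB97M-V/def2-TZVP//B3LYP-D3(BJ)/def2-SVP in the gas phase and the energies are given in electronic energy, unless something else is named; a barrier is counted from the separated molecules. The blind forecast that the methylthio member would have the lower barrier holds: the barrier in electronic energy above the separated molecules at ωB97M-V/def2-TZVP//B3LYP-D3(BJ)/def2-SVP in the gas phase for the methylthio member, 7.3 kcal/mol, is lower than that for the methoxy member, 8.8 kcal/mol. On the size of the gap, the blind forecast of 1.5 kcal/mol for the gap by which the methylthio member would lie below the other, both barriers taken in electronic energy above the separated molecules at ωB97M-V/def2-TZVP//B3LYP-D3(BJ)/def2-SVP in the gas phase, came out exactly right, which counts as a hit. From one member to the other, the barrier in electronic energy above the separated molecules at ωB97M-V/def2-TZVP//B3LYP-D3(BJ)/def2-SVP in the gas phase of the methoxy member lies 1.5 kcal/mol above that of the methylthio member.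

The varied group stands on C2. The bond to ask about next is S8-C2, and beyond it C3-C7 on the methylene end. Bond orders are Wiberg bond orders in the IAO basis, at B3LYP-D3(BJ)/def2-SVP. Side by side, the two members are about the same in the mean share of their change in bond order that the two forming bonds have made, the share of its change in bond order that C3-C7 has made, the share of its change in bond order that S8-C2 has made and the synchronicity, all at the transition state. The transition state is early in both members.

At the end of the step stands the ring `CCCC1=NS[C@@H](OC)C1` or `CCCC1=NS[C@H](SC)C1`. For the whole step, the reaction energy in electronic energy between the separate, relaxed molecules of the two sides at ωB97M-V/def2-TZVP//B3LYP-D3(BJ)/def2-SVP in the gas phase for the methoxy member, -49.1 kcal/mol, is higher than that for the methylthio member, -51.4 kcal/mol. Last come the barriers on the geometries' own footing: the barrier in electronic energy above the separated molecules at B3LYP-D3(BJ)/def2-SVP in the gas phase for the methylthio member, 0.4 kcal/mol, is lower than that for the methoxy member, 3.2 kcal/mol.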